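Start with the groups you can read off this drawing: `COC(=O)[C:7](C#N)=[N+:3]=[N-:9].C[C:1]#[C:6]C#N>>COC(=O)[C@@:7]1(C#N)[N:3]=[N:9][C:1](C)=[C:6]1C#N`. The step drawn here, read from left to right, is a 1,3-dipolar cycloaddition of a diazo compound to an alkyne. What sits on the diazo carbon C7? You find a methyl ester group and a cyano group there, and C7 is also bonded to N3, which is bonded in turn to the terminal nitrogen N9. N3 carries a formal plus charge and N9 a formal minus charge. And the other molecule? It is a nitrile with a carbon-carbon triple bond: C1 bears a methyl group and C6 bears a cyano group. Which new bonds must you draw? There are two: C7-C6 joins the diazo carbon to the cyano-bearing alkyne carbon, and N9-C1 joins the terminal nitrogen to the methyl-bearing one. What becomes of the bonds between these atoms? The double bond C7-N3 drops to a single bond, and the triple bond C6-C1 drops to a double bond. What do you get? A five-membered ring of C7, N3, N9, C1 and C6. C7 now has four single bonds and is drawn as a stereocentre, and the product shows no formal charges. The barriers told here are electronic energies, all at B3LYP-D3(BJ)/def2-SVP; as its zero a barrier has the separated molecules; the geometries are those optimised in the gas phase, and a solvent model enters by single-point energies on them. From a conductor-like polarizable continuum model of acetonitrile to the SMD (solvation model based on density) continuum model of acetonitrile this step's barrier goes from 21.3 kcal/mol to 20.8 kcal/mol, a shift of -0.5 kcal/mol with the change of model. Among the steps counted for the class, 520 in all, this change of model moves the barrier by -0.8 kcal/mol in the median; -1.3 kcal/mol to -0.2 kcal/mol covers eight of ten steps; this step belongs to those counted and lies within that span. Should a further step of the class come up, the barrier in the conductor-like model of acetonitrile less 0.8 kcal/mol serves as the estimate of the one in the SMD model of acetonitrile, the margin being 0.6 kcal/mol (so far does the span reach from its median); the margin tells how well the one model's barrier can stand in for the other's, nothing on either model's accuracy; more than half of the median shift is margin here (0.6 kcal/mol of 0.8 kcal/mol): the direction carries to a further step, the size much less so. Carried out on this step, the rule gives 21.3 kcal/mol less 0.8 kcal/mol, that is 20.5 kcal/mol; in the SMD model of acetonitrile the calculation finds 20.8 kcal/mol, and that leaves 0.3 kcal/mol, inside the margin; without the 0.8 kcal/mol of the rule the gap is 0.5 kcal/mol.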